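In `FC(F)(F)[C:7]#[N+:6][S-:9].COC[C:1](c1ncco1)=[O:5]>>COC[C@@:1]1(c2ncco2)[C:7](C(F)(F)F)=[N:6][S:9][O:5]1` the bonds to be made are C7-C1 and S9-O5, and none is broken outright. As drawn, from left to right, this step is a 1,3-dipolar cycloaddition of a nitrile sulfide to a carbonyl group. This way round is one of two ways in which these two partners could add; calculation alone does not settle which way such partners take in an experiment. One partner, `FC(F)(F)[C:7]#[N+:6][S-:9]`, is a chain of three atoms: C7 is triply bonded to N6, N6 carries the formal plus charge, and S9, bonded to N6, carries the formal minus charge. C7 also bears a trifluoromethyl group. The other partner, `COC[C:1](=[O:5])c1ncco1`, is a ketone. Its carbonyl carbon C1 is double-bonded to O5 and carries a methoxymethyl group and an oxazole ring, joined through the ring carbon that lies between the ring's nitrogen and oxygen. The new bond C7-C1 joins the carbon end of the chain to the carbonyl carbon. The new bond S9-O5 joins the sulfur end of the chain to the carbonyl oxygen. C1-O5 drops to a single bond, and the triple bond C7-N6 becomes a double bond. The product, `COC[C@:1]1(c2ncco2)[O:5][S:9][N:6]=[C:7]1C(F)(F)F`, carries no formal charges. Its five-membered ring runs from C1 to C7, N6, S9 and O5 and closes back on C1. C1 now has four different substituents, namely O5, C7, the methoxymethyl group and the oxazole ring, and the product is drawn as one configuration at that centre. As its zero a barrier has the separated molecules; the barriers told here are electronic energies, all at B3LYP-D3(BJ)/def2-SVP; a solvent model enters by single points alone, on the geometries optimised in the gas phase. This step's barrier stands at 10.8 kcal/mol in the gas phase and at 13.1 kcal/mol in a conductor-like polarizable continuum model of acetonitrile, and the shift is +2.3 kcal/mol. In the class as counted, 49 steps, the barrier shifts by a median of +3.8 kcal/mol, in eight of ten steps by +2.1 kcal/mol to +5.4 kcal/mol; this step does not belong to those counted and lies within that span; this step carries the note above, and most steps with such a note were left out of such counts. Where a further step of this class comes in, add 3.8 kcal/mol to the value in the gas phase, and the result estimates that step's barrier in the conductor-like model of acetonitrile; that estimate has a margin of 1.7 kcal/mol (so far does the span reach from its median); what the margin covers is the shift's spread among the counted steps, not a model's error. With this step's own numbers the rule reads 10.8 kcal/mol plus 3.8 kcal/mol, or 14.6 kcal/mol; the calculation in the conductor-like model of acetonitrile gives 13.1 kcal/mol; the two lie 1.5 kcal/mol apart, inside the margin; with nothing added the gap would be 2.3 kcal/mol.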